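`COc1ccc(C[S@H+:4][Si-:7](C)C)cc1>>COc1ccc(C[S:4][SiH:7](C)C)cc1`

`COc1ccccc1C[S@@H+:4][Si-:7](C)C>>COc1ccccc1C[S:4][SiH:7](C)C`

As drawn, from left to right, either reaction is a shift of a hydrogen from sulfur to silicon in the Lewis adduct of a silylene with a single thiol molecule, the second half of the insertion into the S-H bond, computed in the gas phase.

The single change between the two structures is the place of one methoxy group on the benzene ring. The 4-methoxyphenyl member carries it on the ring carbon opposite the carbon that bears the benzylic methylene group, and the 2-methoxyphenyl member carries it on the ring carbon adjacent to that carbon. In each reactant the sulfur atom S4 has a formal positive charge and three bonds: to the methylene carbon, to H4 and to Si7. Si7 has a formal negative charge and three bonds: to S4 and to two methyl groups. In the same step of both reactions, the Si7-H4 bond forms and the S4-H4 bond breaks. Si7-S4 is drawn as a single bond on both sides. The methoxy group sits on no reacting atom and on no neighbour of one: the methylene carbon is the neighbour of S4, the ring lies beyond that carbon, and the group stands on the ring. Each product is a neutral sulfide with no formal charges: S4 has two bonds, to the methylene carbon and to Si7, and Si7 has four, to S4, to the former H4 and to the two methyl groups.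

Both kinds of energy are computed on one set of geometries, optimised at B3LYP-D3(BJ)/def2-SVP, with the harmonic frequencies from there; every barrier below is computed at B3LYP-D3(BJ)/def2-SVP in the gas phase; at 1.0 kcal/mol or less a gap counts as too close to call; for either member a barrier is the height above the reactant at its lowest located minimum; 298.15 K and 1 atm, ideal gas, are the conditions of the free energies. The 4-methoxyphenyl member comes to a barrier of 12.5 kcal/mol in electronic energy, the 2-methoxyphenyl member to one of 11.0 kcal/mol: the 2-methoxyphenyl member has the lower barrier, by 1.5 kcal/mol. For the 4-methoxyphenyl member the barrier in free energy is 8.9 kcal/mol, for the 2-methoxyphenyl member it is 8.8 kcal/mol; the gap, 0.1 kcal/mol, is too close to call. With the change of the kind of energy the 4-methoxyphenyl member's barrier moves by -3.6 kcal/mol and the 2-methoxyphenyl member's by -2.2 kcal/mol; the gap between the two, counted as the 2-methoxyphenyl member's barrier less the 4-methoxyphenyl member's, changes from -1.5 kcal/mol to -0.1 kcal/mol, by 1.4 kcal/mol. Across 123 counted pairs of 117 reactions in this class, the same change of the kind of energy moves a barrier by 2.3 kcal/mol in the median and a pair's gap by 0.4 kcal/mol, sizes without sign; eight of ten gaps move by 0.9 kcal/mol or less; where the gap is called in electronic energy, in 50 pairs, the order holds in free energy in 41, turns in none and is too close to call in 9; the class's count takes in this pair too. With a further pair of the class in view, the gap in electronic energy stands for the gap in free energy, give or take 0.9 kcal/mol in eight cases of ten; the barriers themselves move at least twice as far: 2.3 kcal/mol in the median against 0.4 kcal/mol; these numbers are on the change of the kind of energy alone, not on how true the harmonic treatment is. This pair's gap moves by 1.4 kcal/mol, beyond the allowance of 0.9 kcal/mol; the order of the two is called in electronic energy and too close to call in free energy.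

How often such an estimate holds was counted on some computed cases of the class; for further cases it may hold less often.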